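How long is the single ring bond that must give way when this three-membered ring reaches its saddle point? The step as drawn is `N#C[C:4]1(C#N)[CH2:1][N:5]1c1ccc(-c2ccccc2)cc1>>N#C[C-:4](C#N)[N+:5](c1ccc(-c2ccccc2)cc1)=[CH2:1]`. The step drawn here, read from left to right, is a ring opening of an aziridine to an azomethine ylide.

The reactant `N#C[C:4]1(C#N)[CH2:1][N:5]1c1ccc(-c2ccccc2)cc1` holds a three-membered ring. Its ring atoms are C4, C1 and N5. Two cyano groups sit on C4, C1 is a methylene end, and N5 carries a phenyl ring with a second phenyl ring para to the nitrogen. The drawing of the product, `[CH2:1]=[N+:5](c1ccc(-c2ccccc2)cc1)[C-:4](C#N)C#N`, has a formal negative charge on C4 and a formal positive charge on N5. One bond is drawn as breaking, C4-C1, and no bond is drawn as forming. N5-C1 rises to a double bond. Three questions arise from these drawings alone. How much of C4-C1 has gone at the saddle point? What has happened by then to N5-C1? Does the negative charge of the drawn product already appear on C4, or does it appear on the methylene end?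

By bond order is meant the Wiberg bond order in the IAO basis, by charge the IAO charge, at B3LYP-D3(BJ)/def2-SVP. The optimised path begins with C4-C1 measuring 1.52 Å at the reactant end of the path and reaches C4-C1 measuring 2.00 Å at the transition state. The bond orders at this point of the path are C4-C1 with a bond order of 0.51 and N5-C1 with a bond order of 1.23. C4-C1 stands at 57% of its change in bond order. As for the place of the saddle point between the two ends, this is a central transition state. The path runs in one stage.

Now the charges, each read at both points of the path. The cyano-bearing ring carbon shows a charge of 0.05 e on C4 at the reactant end of the path and a charge of -0.04 e on C4 at the transition state. The methylene carbon shows a charge of -0.12 e on C1 at the reactant end of the path and a charge of -0.10 e on C1 at the transition state.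

What remains open is the energy: how high is the saddle point, and where does the step end? Barriers are counted from the reactant at its lowest located minimum; unless something else is named they are given in free energy (low modes after Grimme, 1 M), in the gas phase, at B3LYP-D3(BJ)/def2-TZVP//B3LYP-D3(BJ)/def2-SVP. The climb comes out as a barrier of 23.2 kcal/mol in free energy (low modes after Grimme, 1 M) above the reactant at its lowest located minimum at B3LYP-D3(BJ)/def2-TZVP//B3LYP-D3(BJ)/def2-SVP in the gas phase. The step closes with a reaction energy of -2.8 kcal/mol in free energy (low modes after Grimme, 1 M) between the separate, relaxed molecules of the two sides at B3LYP-D3(BJ)/def2-TZVP//B3LYP-D3(BJ)/def2-SVP in the gas phase. On the same geometries the more reliable ωB97M-V/def2-TZVP puts this step's barrier 7.5 kcal/mol higher than B3LYP-D3(BJ)/def2-TZVP does. For steps of this kind ωB97M-V/def2-TZVP puts the reaction energy about 9 kcal/mol higher than B3LYP-D3(BJ)/def2-TZVP does, which would make it about +6 kcal/mol in free energy for this step. In free energy the step is therefore uphill, not downhill.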